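`CC(C)C[N:8]([CH:3]=[O:4])[Si:6](C)(C)C`

Take the nitrogen N8 in this reaction, `CC(C)C[N:8]([CH:3]=[O:4])[Si:6](C)(C)C>>CC(C)C/[N:8]=[CH:3]/[O:4][Si:6](C)(C)C`, and read off what sits on it: an isobutyl group, the formyl carbon C3 and the silicon Si6. The step drawn here, read from left to right, is a 1,3-shift of a silyl group from nitrogen to oxygen. What are you looking at on the left? A formamide with two groups on its nitrogen, the isobutyl group and a trimethylsilyl group. Si6 holds three methyl groups besides its bond to N8. C3 bears one hydrogen, is double-bonded to O4 and is singly bonded to N8, and O4 has no other partner. And on the right? A silyl imidate: N8 has only two partners, the isobutyl group and C3, while O4 is bonded to both C3 and Si6. Do you need any formal charges to draw either side? You need none, as both molecules are neutral as drawn. Which bonds must you draw anew? The Si6-O4 bond forms, and the Si6-N8 bond breaks. What happens to the two bonds around C3? You redraw them as well: N8-C3 rises to a double bond, and C3-O4 drops to a single bond. The energies are electronic, in the gas phase; the geometries come from B3LYP-D3(BJ)/def2-SVP and stay the same at both levels; reaction energies are differences between the reactant and the product, each at its lowest located minimum. From B3LYP/def2-SVP to B3LYP-D3(BJ)/def2-SVP this step's reaction energy goes from 0.8 kcal/mol to 4.6 kcal/mol: a shift of +3.8 kcal/mol. In this class, with 198 steps counted, the shift has a median of +1.9 kcal/mol, eight of ten from +1.0 kcal/mol to +3.6 kcal/mol; this step is among those counted and lies over that span. Given a further step of the class, add 1.9 kcal/mol to its reaction energy at B3LYP/def2-SVP to estimate the one at B3LYP-D3(BJ)/def2-SVP, give or take 1.7 kcal/mol, as far as that span reaches from the median; it is the shift's spread that the margin measures: how near either level comes to the true value is another matter. Worked on this step, 0.8 kcal/mol plus 1.9 kcal/mol makes 2.7 kcal/mol; at B3LYP-D3(BJ)/def2-SVP the calculation gives 4.6 kcal/mol; the difference, 1.9 kcal/mol, is outside the margin.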